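`C=C[CH:6]([N:7]=[C:2]=O)[C:3](C)=O`

The ring of four reacting atoms at the saddle point of this step runs through C2, C3, C6 and N7, in the reaction `C=C[CH:6]([N:7]=[C:2]=O)[C:3](C)=O>>C=C/[CH:6]=[N:7]\[C:2](=O)[C:3](C)=O`. The bonds that change in this step: a carbon-carbon bond forms, a carbon-carbon bond breaks, a carbon-nitrogen single bond becomes a double bond and a carbon-nitrogen double bond becomes a single bond; the members of its class, steps that start from one molecule, drawn from two public data sets and recomputed here, share this pattern. In the steps of one class the same bonds change and the same ones share an atom; the members have at most 10 non-hydrogen atoms. The reactant is a single open-chain molecule, `C=C[CH:6]([N:7]=[C:2]=O)[C:3](C)=O`, whose C6 is a saturated carbon bearing four different substituents: one hydrogen, a vinyl group, the nitrogen N7 and the carbonyl carbon C3. N7 belongs to an isocyanate group, in which it is double-bonded to C2, and C2 is double-bonded in turn to its oxygen. C3 is the carbon of an acetyl group and bears a methyl group and a doubly bonded oxygen. In the reactant, C2 and C3 are linked only through N7 and C6. The acetyl group changes its point of attachment from C6 to C2: C2-C3 forms and C3-C6 breaks. In the same step, C6-N7 rises to a double bond and C2-N7 drops to a single bond. The product, `C=C/[CH:6]=[N:7]\[C:2](=O)[C:3](C)=O`, is an acyl imine: C6 now bears the vinyl group, its hydrogen and the double bond to N7, while C2 is a carbonyl carbon bonded directly to the acetyl carbon C3. In this class one molecule passes through the saddle point; level, geometries and harmonic frequencies: B3LYP-D3(BJ)/def2-SVP; an ideal gas, 298.15 K, 1 atm; barriers count from the minimum at the reactant end of the path. Three terms lead from the electronic barrier to the free energy of activation: zero-point energy, thermal enthalpy, and minus the temperature times the entropy, each as a change. This step has an electronic barrier of 73.0 kcal/mol; in free energy it stands at 72.1 kcal/mol: a correction of -0.9 kcal/mol. 139 steps of the class are counted: their median correction is -2.2 kcal/mol, and four of five run from -4.0 kcal/mol to -0.6 kcal/mol; this step's correction lies inside that range. An estimate for a further step of the class: its electronic barrier with 2.2 kcal/mol taken off, give or take 1.8 kcal/mol; at least four counted steps in five bear that out. On this step the rule predicts 70.8 kcal/mol, the calculation finds 72.1 kcal/mol, 1.3 kcal/mol away, inside the margin. This step's electronic barrier is better taken from ωB97M-V/def2-TZVP, which on the same geometries gives 80.7 kcal/mol.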